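Notes to self, going through the reactant `C/[C:1]([N:9]=[N+:6]=[N-:3])=[N:7]\C1CCCC1` group by group. C1 carries three things: a methyl group, the azide chain through N9, and a double bond to N7. N7 carries the cyclopentyl ring, attached through one ring carbon. The azide chain runs N9, N6, N3, with double bonds drawn along it; N6 has the formal plus charge and N3 the formal minus charge, and the molecule as a whole is neutral. Methyl and cyclopentyl are the only substituents, and neither sits on the chain. Counting along the backbone from one reacting end to the other gives N7, C1, N9, N6, N3: five atoms in an open row, with N7 and N3 at its two ends.

The whole change is `C/[C:1]([N:9]=[N+:6]=[N-:3])=[N:7]\C1CCCC1>>C[c:1]1[n:9][n:6][n:3][n:7]1C1CCCC1`. N7-N3 forms, and that closes the row into a ring. In the same step, N7-C1 and N9-N6 drop to single bonds and C1-N9 gains double-bond character. N6-N3, drawn double in the chain, ends up as a ring bond. Nothing leaves and no hydrogen moves: reactant and product are isomers.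

The product is `C[c:1]1[n:9][n:6][n:3][n:7]1C1CCCC1`, a five-membered ring of one carbon and four nitrogens. Going round it from C1: N9, N6, N3, N7, and back to C1. The methyl group stays on C1, which is now the ring carbon. The cyclopentyl ring stays on N7, now a ring nitrogen next to C1. N9, N6 and N3 carry no substituent. The plus and minus drawn on the chain are gone in the product.

This reaction's class has a card, which rests on 31 reactions of our own computing; each is, as drawn, an azide-tetrazole ring closure, and has a path that joins its two ends; all of them start from an acetimidoyl azide. At ωB97M-V/def2-TZVP//B3LYP-D3(BJ)/def2-SVP in the gas phase, all energies are electronic; a barrier counts from the minimum at the reactant end of the path. From 13.7 kcal/mol to 15.7 kcal/mol run the middle eight tenths of the card's barriers; the median of all is 15.1 kcal/mol. With each member left out in turn, the median of the others misses its barrier by 0.8 kcal/mol on the mean and comes within two kcal/mol for 97% of them. Left out in its turn, this reaction is given 15.1 kcal/mol. The calculation gives a barrier of 13.4 kcal/mol. That lies under the lower end of the span of the card's middle eight tenths. The estimate missed by 1.7 kcal/mol, too high; that is larger than the card's mean error of 0.8 kcal/mol. At the saddle point, N7-N3 measures 2.13 Å to 2.19 Å in eight of ten of the card's reactions, 2.16 Å by the card's estimate and 2.19 Å in the calculation. By how far its bonds have changed, this is an early transition state.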